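Let's start with what sits on the reacting carbons in the drawing. We write the step out: `O=[N+]([O-])c1cccc(/[CH:7]=[CH:2]\[CH2:4][N:9]=[N+:8]=[N-:3])c1>>O=[N+]([O-])c1cccc([C@H:7]([N:3]=[N+:8]=[N-:9])[CH:2]=[CH2:4])c1`. On the left, C7 carries the aryl ring, with its nitro group meta to the side chain, and C7 is doubly bonded to C2. C2 is joined to the methylene carbon C4, and C4 holds the azide through N9, with N8 in the middle and N3 at the far end. On the right, the aryl ring is still on C7, but C7 now also carries the azide, attached through N3, and C2 and C4 make up a terminal vinyl group. Reading across, N3-C7 forms and N9-C4 breaks. C2-C7 drops to a single bond, and C4-C2 rises to a double bond. As drawn, from left to right, this step is a [3,3]-sigmatropic shift of an allylic azide (Winstein rearrangement).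

The saddle point and the minima on both sides are optimised at B3LYP-D3(BJ)/def2-SVP, and every other level on our board is a single point on those geometries. Two questions stand open. What does going to M06-2X/def2-TZVP do to the barrier? And what does going to PBE0-D3(BJ)/def2-SVP do? What follows is electronic energy at B3LYP-D3(BJ)/def2-SVP in the gas phase, with each barrier counted from the reactant at its lowest located minimum, wherever nothing else is named.

We take the shifts ahead of the barriers themselves. From B3LYP-D3(BJ)/def2-SVP to M06-2X/def2-TZVP//B3LYP-D3(BJ)/def2-SVP the barrier, counted from the reactant at its lowest located minimum, rises by 2.8 kcal/mol; both barriers are in electronic energy in the gas phase. Turning to the third level on the board, from B3LYP-D3(BJ)/def2-SVP to PBE0-D3(BJ)/def2-SVP//B3LYP-D3(BJ)/def2-SVP the barrier, counted from the reactant at its lowest located minimum, rises by 3.4 kcal/mol; both barriers are in electronic energy in the gas phase.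

Now we write up the barriers, with the geometry's own level at the top of the column. On the geometries optimised at B3LYP-D3(BJ)/def2-SVP, the saddle point's and those of the minima on both sides, the barrier in electronic energy above the reactant at its lowest located minimum in the gas phase comes to 26.6 kcal/mol at B3LYP-D3(BJ)/def2-SVP, 29.4 kcal/mol at M06-2X/def2-TZVP and 30.0 kcal/mol at PBE0-D3(BJ)/def2-SVP.

That leaves the two ends of the step, taken level by level in the order we have been using. At the top of a fresh column, the calculation has a 2.5 kcal/mol reaction energy in electronic energy between the reactant and the product, each at its lowest located minimum at B3LYP-D3(BJ)/def2-SVP in the gas phase. Next we write a 1.1 kcal/mol reaction energy in electronic energy between the reactant and the product, each at its lowest located minimum at M06-2X/def2-TZVP//B3LYP-D3(BJ)/def2-SVP in the gas phase. The column closes with a 2.3 kcal/mol reaction energy in electronic energy between the reactant and the product, each at its lowest located minimum at PBE0-D3(BJ)/def2-SVP//B3LYP-D3(BJ)/def2-SVP in the gas phase.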